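`CC[N+:3](=[CH2:7])[O-:8].NC(=O)[CH:6]=[CH2:2]>>CC[N:3]1[CH2:7][CH2:2][C@H:6](C(N)=O)[O:8]1`

`c1ccc([N+:3](=[CH2:7])[O-:8])cc1.NC(=O)[CH:6]=[CH2:2]>>NC(=O)[C@@H:6]1[O:8][N:3](c2ccccc2)[CH2:7][CH2:2]1`

Each of the two reactions drawn here, read from left to right, is a 1,3-dipolar cycloaddition of a nitrone to an alkene.

In the ethyl member and the phenyl member alike, the alkene is acrylamide: C2 is a bare methylene end, double-bonded to C6, and C6 carries the carbamoyl group. The core of the nitrone is the same as well: N3 bears a positive charge and a double bond to the methylene carbon C7, and it is joined to O8, which bears a negative charge. Two bonds form. C7-C2 joins the methylene end of the nitrone to the methylene end of the alkene, and O8-C6 joins the nitrone oxygen to the carbon with the carbamoyl group. No bond breaks outright. C7-N3 drops to a single bond, and C2-C6 drops to a single bond. The formal charges on N3 and O8 are gone in the products. The one group that changes sits on N3: an ethyl group in the ethyl member, a phenyl ring in the phenyl member. N3 takes on no new bond itself, and it stands directly next to C7 and O8, the two nitrone atoms that do. Each product is an isoxazolidine, a saturated ring of five atoms running N3, C7, C2, C6, O8, with the changed group on N3 and the carbamoyl group on C6.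

Which barrier is the lower is said only for gaps over 1.0 kcal/mol; a barrier means, for both members, the height above the separated molecules; every barrier below is an electronic energy in the gas phase; both levels are asked on one set of geometries, optimised at B3LYP-D3(BJ)/def2-SVP.

For the ethyl member the barrier at M06-2X/def2-TZVP is 7.9 kcal/mol, for the phenyl member it is 4.0 kcal/mol; between the two lies a gap of 3.9 kcal/mol, the phenyl member being the lower.

The barriers at ωB97M-V/def2-TZVP are 7.4 kcal/mol for the ethyl member and 3.6 kcal/mol for the phenyl member: the phenyl member has the lower one, by 3.8 kcal/mol.

From M06-2X/def2-TZVP to ωB97M-V/def2-TZVP the ethyl member's barrier moves by -0.5 kcal/mol and the phenyl member's by -0.4 kcal/mol; the gap, the phenyl member's barrier less the ethyl member's, goes from -3.9 kcal/mol to -3.8 kcal/mol: a move of 0.1 kcal/mol.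

Taking the counted pairs of the class together, 268 pairs of 330 reactions, 0.7 kcal/mol is the median size of a barrier's move and 0.2 kcal/mol that of a gap's; eight of ten gaps move by 0.5 kcal/mol or less; of the 170 pairs whose gap is called at M06-2X/def2-TZVP, the order is kept at ωB97M-V/def2-TZVP by 159, turned round by none and too close to call for 11; this pair is among those counted.

With a further pair of the class in view, the gap at M06-2X/def2-TZVP stands for the gap at ωB97M-V/def2-TZVP, give or take 0.5 kcal/mol in eight cases of ten; a barrier by itself moves by 0.7 kcal/mol in the median, at least twice as far as a gap (0.2 kcal/mol); none of these numbers says how accurate either level is.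

Worked on this pair: a move of 0.1 kcal/mol, within the 0.5 kcal/mol that eight of ten keep; the pair's order holds: the phenyl member has the lower barrier at M06-2X/def2-TZVP and at ωB97M-V/def2-TZVP.

How often such an estimate holds was counted on some computed cases of the class; for further cases it may hold less often.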